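`COC(=O)C[NH2+:2][BH3-:5].CC(C)[CH:6]=[O:7]`

How does this step change when the group on N2 is (methoxycarbonyl)methyl in one reaction and cyclopropyl in the other?

Let us begin with the bonds, and take them slowly. Two bonds have to be made and two broken in `COC(=O)C[NH2+:2][BH3-:5].CC(C)[CH:6]=[O:7]>>COC(=O)C[NH:2][BH2:5].CC(C)[CH2:6][OH:7]`: H2-O7 and H5-C6 form, H2-N2 and B5-H5 break. Read the labels as two hydrogens on the move: H2 passes from N2 to O7, and H5 passes from B5 to C6. C6-O7 drops to a single bond. The second reaction is `C1CC1[NH2+:2][BH3-:5].CC(C)[CH:6]=[O:7]>>C1CC1[NH:2][BH2:5].CC(C)[CH2:6][OH:7]`, with the same labels and the same aldehyde, `CC(C)C=O`.

Now the one change. In `[BH3-:5][NH2+:2]CC(=O)OC` N2 bears a methylene end carrying the ester group. In `[BH3-:5][NH2+:2]C1CC1` the same position holds a cyclopropyl group, a ring of three carbons. N2 is itself a reacting atom: it gives up H2. The change therefore sits directly on an atom that loses a bond.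

Two questions are open. What happens to the barrier? And how far has each bond come at each transition state?

What follows is electronic energy at ωB97M-V/def2-TZVP on geometries from B3LYP-D3(BJ)/def2-SVP in the gas phase wherever nothing else is named, with each barrier counted from the separated molecules. For the barrier, from the (methoxycarbonyl)methyl member to the cyclopropyl member the barrier in electronic energy above the separated molecules at ωB97M-V/def2-TZVP//B3LYP-D3(BJ)/def2-SVP in the gas phase goes down by 2.0 kcal/mol, from 5.0 kcal/mol to 3.0 kcal/mol.

Now look inside the two transition states. Charges are IAO charges and bond orders are Wiberg bond orders in the IAO basis, at B3LYP-D3(BJ)/def2-SVP. As for their place on the path, the transition state is early in both members.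

The group stands on N2. The next bond to ask about is H2-N2. How does it stand against B5-H5 in each member? At the transition state of the (methoxycarbonyl)methyl member, H2-N2 is less advanced than B5-H5, and B5-H5 is further along than H2-N2 at the transition state of the cyclopropyl member.

Stay with H2 for a moment, and ask about its new bond to O7. At the transition state of the cyclopropyl member, H2-O7 and H2-N2 are about equally far along, and at the transition state of the cyclopropyl member, H2-O7 is less advanced than B5-H5.

What about the carbon end of the aldehyde? H5-C6 is further along than H2-N2 at the transition state of the cyclopropyl member.

Then follow H5 itself. How do the bond it leaves and the bond it makes stand to one another? At the transition state of the (methoxycarbonyl)methyl member, B5-H5 and H5-C6 are about equally far along, and B5-H5 and H5-C6 are about equally far along at the transition state of the cyclopropyl member.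

Put the two transition states side by side, distance by distance and charge by charge. The two members are about the same in the H2-O7 distance, the H5-C6 distance, the H2-N2 distance, the B5-H5 distance, the charge on H2, the charge on N2, the charge on B5, the charge on H5, the charge on C6 and the charge on O7, all at the transition state.

Where does the step end? In the calculation, the reaction energy in electronic energy between the separate, relaxed molecules of the two sides at ωB97M-V/def2-TZVP//B3LYP-D3(BJ)/def2-SVP in the gas phase for the cyclopropyl member, -22.0 kcal/mol, is lower than that for the (methoxycarbonyl)methyl member, -20.6 kcal/mol.

Last, put one further pair beside those two barriers: the barrier in electronic energy above the separated molecules at B3LYP-D3(BJ)/def2-SVP in the gas phase for the cyclopropyl member, -3.4 kcal/mol, is lower than that for the (methoxycarbonyl)methyl member, -1.3 kcal/mol.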